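In `[H]/N=C(/[C:3](C)=[O:7])[CH:8](C)[OH:6]` a central imine carbon carries two side arms. One arm is an acetyl group: C3 bears a methyl group and is doubly bonded to O7. The other arm is a secondary alcohol: C8 bears a methyl group, the hydrogen H8 and the hydroxyl oxygen O6, which holds H6. The product `[H]/N=C(/[CH:3](C)[OH:7])[C:8](C)=[O:6]` has the same two arms with their roles exchanged, as the whole reaction `[H]/N=C(/[C:3](C)=[O:7])[CH:8](C)[OH:6]>>[H]/N=C(/[CH:3](C)[OH:7])[C:8](C)=[O:6]` makes plain. Two hydrogens must therefore travel from one arm to the other. C8-H8 breaks and C3-H8 forms, which moves the hydrogen on carbon across. O6-H6 breaks and O7-H6 forms, which moves the hydroxyl hydrogen across. The bond C8-O6 rises to a double bond, and C3-O7 drops to a single bond. At the transition state the reacting atoms C3, H8, C8, O6, H6 and O7 form a ring of six atoms.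

Several things are open. Does the path have a resting place between the two transfers? Where on the path does the transition state lie? How do the two breaking bonds on the alcohol arm relate to each other? How high is the barrier?

Two conventions are needed to follow the path. For everything said below on the state of a bond, bond orders are Wiberg bond orders in the IAO basis. For the energies, the level is B3LYP-D3(BJ)/def2-SVP in the gas phase and the energies are given in electronic energy, unless something else is named; a barrier is counted from the minimum at the reactant end of the path.

As for the outline of the path, the path has a single stage. On the location of its top, the transition state comes at 48% of the stretch of the path in which the bonds change. What there is to look at in the molecule there is the position of each travelling hydrogen between its two partners: H8 between C8 and C3, and H6 between O6 and O7. In the optimised saddle-point structure, 48% into the stretch of the path in which the bonds change, the electronic energy at B3LYP-D3(BJ)/def2-SVP in the gas phase stands at 57.6 kcal/mol above the minimum at the reactant end of the path; C3-H8 is 1.72 Å long (bond order 0.29), O7-H6 is 1.11 Å long (0.54), C8-H8 is 1.58 Å long (0.37), O6-H6 is 1.34 Å long (0.32). Of the two bonds to H6, at the transition state, O6-H6 and O7-H6 are about equally far along. For the new bond to carbon compared with the hydroxyl bond that is given up, at the transition state, O6-H6 is further along than C3-H8. Both bonds that the alcohol arm gives up start at neighbouring atoms, C8 and O6, and the question of their relation is settled by the computed bond orders: along the path O6-H6 and C8-H8 change together.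

The height of this top is a barrier in electronic energy above the minimum at the reactant end of the path at B3LYP-D3(BJ)/def2-SVP in the gas phase that comes to 57.6 kcal/mol. A single-point energy on the same geometries yields a barrier in electronic energy above the minimum at the reactant end of the path at ωB97M-V/def2-TZVP//B3LYP-D3(BJ)/def2-SVP in the gas phase that comes to 63.2 kcal/mol.

What remains to look at is the product end of the stretch, where H8 and H6 have their new partners and the distances to C8 and O6 tell how they stand to the old ones. There, 98% into the stretch of the path in which the bonds change, the electronic energy at B3LYP-D3(BJ)/def2-SVP in the gas phase stands at 16.0 kcal/mol above the minimum at the reactant end of the path; C3-H8 is 1.13 Å long (bond order 0.88), O7-H6 is 0.97 Å long (0.76), C8-H8 is 2.34 Å long (0.01), O6-H6 is 1.67 Å long (0.10).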